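Question: how does the step `Clc1ccccc1[N:7]=[N+:1]=[N-:9].C[C:5]1=[C:2](C)C(=O)OC1=O>>C[C@@:5]12C(=O)OC(=O)[C@:2]1(C)[N:9]=[N:1][N:7]2c1ccccc1Cl` run, how far along is its transition state, and how high is its barrier?

On the azide, N7 bears a benzene ring with a chlorine on the carbon next to the point of attachment, N1 stands in the middle of the nitrogen chain, and N9 is the bare end. N1 carries the formal positive charge and N9 the formal negative charge. C5 and C2 are joined by a double bond, and each of them bears one methyl group and one carbonyl group. These two carbonyl groups belong to a five-membered anhydride ring. Partner A is `[N-:9]=[N+:1]=[N:7]c1ccccc1Cl`, which bears N1, N7 and N9, and partner B is `C[C:5]1=[C:2](C)C(=O)OC1=O`, which bears C2 and C5.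

Two bonds form, N7-C5 and N9-C2, and the new ring holds N7, N1, N9, C2 and C5. C5-C2 drops to a single bond, and N7-N1 drops to a single bond. The step drawn here, read from left to right, is a 1,3-dipolar cycloaddition of an azide to an alkene.

One would expect the double bond between C5 and C2 to be strongly electron poor, and the azide should then donate into its empty orbital. The forecaster reasoned that the end nitrogen N9 would carry the largest donor coefficient (a mistake, since in an azide that lies on the substituted nitrogen, here N7) and would reach C2 unencumbered. It expected the aryl group on N7 to press against the neighbouring methyl group and the anhydride ring. The forecaster concluded that N7-C5 would stay the longer forming bond, with N9-C2 clearly ahead. The forecaster judged that the electron deficiency of the anhydride should lower the barrier and that the two methyl groups should raise it. It expected a further cost from twisting the planar anhydride ring.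

Now the transition state, where the reacting atoms form a ring of five. N7-C5 at the transition state, 2.07 Å, and N9-C2, 2.06 Å, are about the same. On the nitrogen that bears the aryl ring, the blind forecast of 2.35 Å for N7-C5 at the transition state is 0.28 Å longer than the calculated value. The forecast of 2.15 Å for N9-C2 is 0.09 Å longer than the calculated value and counts as a hit. Against these values stand N7-C5 measuring 1.48 Å at the product end of the path and N9-C2 measuring 1.50 Å.

How far have the bonds come at this point? The bond orders are of Wiberg's kind, in the IAO basis and the charges are IAO charges, at B3LYP-D3(BJ)/def2-SVP. The two new contacts carry a bond order of 0.36 for N7-C5 at the transition state and a bond order of 0.40 for N9-C2. Among the bonds already present in the partners, the optimised structure has a bond order of 1.33 for C5-C2, a bond order of 1.36 for N7-N1 and a bond order of 2.07 for N9-N1. On average the two forming bonds stand at 41% of their change in bond order. This is a central transition state. Along the path the bonds change in one stage. The blind forecast that N9-C2 would be further along than N7-C5 at the transition state stays open: the calculation does not settle it.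

How high is the barrier? The level is ωB97M-V/def2-TZVP//B3LYP-D3(BJ)/def2-SVP in the gas phase, the energies are given in free energy (harmonic, 1 M) and a barrier is counted from the complex of the two partners, unless something else is named. For this path the calculation gives a 28.4 kcal/mol barrier above the complex of the two partners, in free energy (harmonic, 1 M) at ωB97M-V/def2-TZVP//B3LYP-D3(BJ)/def2-SVP in the gas phase. The blind forecast of 26.5 kcal/mol for the barrier in free energy (harmonic, 1 M) above the complex of the two partners at ωB97M-V/def2-TZVP//B3LYP-D3(BJ)/def2-SVP in the gas phase lies 1.9 kcal/mol under the calculated value and counts as a hit. The step closes with a reaction energy that comes to -7.2 kcal/mol between the minima at the two ends of the path, in free energy (harmonic, 1 M) at ωB97M-V/def2-TZVP//B3LYP-D3(BJ)/def2-SVP in the gas phase.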